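Student: When someone quotes the barrier of this cycloaddition, which number do they mean?

Tutor: Start with the drawn structures. The diene `[CH2:9]=[CH:2]/[CH:3]=[CH:4]/C#N` carries a cyano group on C4, while its other end, C9, is a plain methylene end. The second molecule, `CC(=O)/[CH:6]=[CH:5]/Cl`, has an acetyl group on C6 and a chlorine on C5. The new bonds are C9-C6 and C4-C5, and they close a cyclohexene, `CC(=O)[C@@H]1CC=C[C@H](C#N)[C@H]1Cl`. In the product the cyano-bearing carbon and the chlorine-bearing carbon are neighbours. The reacting atoms form a ring of six at the saddle point, which is endo.

The forecaster reasoned that the cyano group would make the diene a poor donor. It thought that the acetyl group should activate the alkene, while the chlorine should partly undo that. With both components judged electron-poor, the forecaster expected a wide frontier gap and a climb above that of a plain diene with an enone. It also reasoned that this regiochemistry would offer little polar help. For the reaction energy, the forecaster argued that trading two pi bonds for two sigma bonds should release much energy, and that lost conjugation of the cyano and acetyl groups would trim it.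

Now a convention is needed: barriers are counted from the separated molecules; unless something else is named they are given in electronic energy, in the gas phase, at ωB97M-V/def2-TZVP//B3LYP-D3(BJ)/def2-SVP. For this saddle point the calculation finds a barrier in electronic energy above the separated molecules at ωB97M-V/def2-TZVP//B3LYP-D3(BJ)/def2-SVP in the gas phase that comes to 18.4 kcal/mol. On that height, the blind forecast of 24.0 kcal/mol for the barrier in electronic energy above the separated molecules at ωB97M-V/def2-TZVP//B3LYP-D3(BJ)/def2-SVP in the gas phase came out 5.6 kcal/mol too high. The product side lies at a reaction energy in electronic energy between the separate, relaxed molecules of the two sides at ωB97M-V/def2-TZVP//B3LYP-D3(BJ)/def2-SVP in the gas phase that comes to -43.2 kcal/mol. The blind forecast of -31.0 kcal/mol for the reaction energy in electronic energy between the separate, relaxed molecules of the two sides at ωB97M-V/def2-TZVP//B3LYP-D3(BJ)/def2-SVP in the gas phase came out 12.2 kcal/mol too high.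

Next, change the kind of energy and keep the zero. With the vibrations counted in, going from electronic energy to electronic energy with zero-point energy at B3LYP-D3(BJ)/def2-SVP in the gas phase raises the barrier, counted from the separated molecules, by 1.8 kcal/mol. As for the enthalpy, going from electronic energy to enthalpy at B3LYP-D3(BJ)/def2-SVP in the gas phase moves the barrier, counted from the separated molecules, by 0.9 kcal/mol, which counts as about the same. The free energy is another matter: going from electronic energy to free energy (harmonic, 1 atm) at B3LYP-D3(BJ)/def2-SVP in the gas phase raises the barrier, counted from the separated molecules, by 15.4 kcal/mol. With the low modes treated after Grimme, the same saddle point has a barrier in free energy (low modes after Grimme, 1 atm) above the separated molecules at ωB97M-V/def2-TZVP//B3LYP-D3(BJ)/def2-SVP in the gas phase that comes to 34.4 kcal/mol. The standard state of a free energy is the concentration or pressure at which every species is taken to be present, commonly one mole per litre for dissolved species. Switching to it, we obtain a barrier in free energy (low modes after Grimme, 1 M) above the separated molecules at ωB97M-V/def2-TZVP//B3LYP-D3(BJ)/def2-SVP in the gas phase that comes to 32.5 kcal/mol.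

Finally, move the starting point. The two molecules form a complex on their way to the saddle point, and from there we have a barrier in electronic energy above the complex of the two partners at ωB97M-V/def2-TZVP//B3LYP-D3(BJ)/def2-SVP in the gas phase that comes to 21.0 kcal/mol.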